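Notes on one ring opening. Bonds in `CC[C@H:4]1[C:9](=O)[CH:6]=[C:8]1Cl>>CC/[CH:4]=[C:8](/Cl)[CH:6]=[C:9]=O`: C9-C4 breaks, C9-C6 rises to a double bond, C8-C4 rises to a double bond, and C6-C8 drops to a single bond. Those four are the whole list. Nothing forms from scratch: no pair of atoms unbonded in the reactant ends up bonded in the product.

The reactant is a four-membered carbocycle. Walking round it: C4, C9, C6, C8, and back to C4. C4 is the stereocentre, carrying the ethyl group and a hydrogen. C9 is the ketone carbon. C6 carries a hydrogen, C8 carries the chlorine, and these two share the ring double bond.

The one bond lost outright is the ring bond joining the stereocentre to the ketone carbon. With it gone, the ring is gone too, and the four ring carbons lie along an open chain: C4, C8, C6, C9, with the carbonyl oxygen at the end. Reading along that chain in the product, the links are double, single, double, double: C4 to C8, C8 to C6, C6 to C9, C9 to oxygen. C9 ends with two double bonds, one to C6 and one to oxygen. That unit is a ketene. The carbon-oxygen bond is drawn double on both sides.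

The ethyl group stays on C4 and the chlorine stays on C8. C4 is no longer a stereocentre in the product: it carries a hydrogen, the ethyl group and a double bond to C8. The product as drawn fixes the geometry of that double bond, with the ethyl group trans to the chlorine.

Nothing enters or leaves, so reactant and product are isomers, joined by one step. What remains is how high its saddle point stands.

Energies are electronic, at B3LYP-D3(BJ)/def2-SVP; the barrier is counted from the minimum at the reactant end of the path; each number in a solvent rests on single points at the gas-phase geometries and is set against the gas phase; 0.5 kcal/mol or less counts as about the same. The calculation finds a barrier of 26.5 kcal/mol in the gas phase for this ring opening. In acetonitrile the conductor-like model raises the barrier by 1.6 kcal/mol and SMD raises it by 1.7 kcal/mol. In toluene the conductor-like model raises the barrier by 0.9 kcal/mol and SMD raises it by 1.1 kcal/mol. Acetonitrile leaves the barrier 0.7 kcal/mol above where toluene leaves it, both in the conductor-like model. Charges are IAO charges. The labelled atoms are the ring carbons C4, C9, C6 and C8 of the reactant as drawn, and at them C9-C4 breaks, C9-C6 rises to a double bond, C8-C4 rises to a double bond and C6-C8 drops to a single bond. Signs aside, the labelled atoms bear 0.21 e more charge at the transition state than at the reactant end of the path. In every 100 steps computed alike whose labelled atoms bear over 0.10 e more charge, signs aside, at the transition state, acetonitrile in the conductor-like model lowers the barrier in 64, raises it in 16 and leaves it about the same in 20: this step belongs to the 16 with the higher barrier; in SMD acetonitrile raises this step's barrier.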